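`C[Si](C)(C)[c:7]1[cH:6][cH:3]o[cH:9]1.FC(F)[CH:1]=[O:2]`

The group that varies sits on C7, and the trimethylsilyl member shows the place: `C[Si](C)(C)[c:7]1[cH:6][cH:3]o[cH:9]1.FC(F)[CH:1]=[O:2]>>C[Si](C)(C)[C:7]1=[CH:6][C@@H:3]2O[C@H:9]1[C@H:1](C(F)F)[O:2]2`. C7 belongs to a five-membered ring that contains one oxygen atom. Around that ring, C9 and C3 are the two carbons bonded to the oxygen, C6 stands between C7 and C3, and C9 is bonded directly to C7. C9, C6 and C3 each carry a hydrogen. The partner is the same aldehyde in all four members, `[O:2]=[CH:1]C(F)F`, and its carbon C1 carries a hydrogen and the difluoromethyl group and is doubly bonded to O2.

What do the four members share? The diene runs through four carbons in a row, C9, C7, C6 and C3, and the aldehyde adds across its two ends. Two bonds form: C9-C1, between two carbons, and C3-O2, between a carbon and an oxygen. The reacting atoms form a ring of six atoms at the transition state. The drawn product of the trimethylsilyl member is `C[Si](C)(C)[C:7]1=[CH:6][C@@H:3]2O[C@H:9]1[C@H:1](C(F)F)[O:2]2`. There, C7-C6 rises to a double bond, C9-C7 drops to a single bond, C6-C3 drops to a single bond, and C1-O2 drops to a single bond. The ring oxygen stays bonded to both C9 and C3 and ends as a bridge between them.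

What differs, and where does it sit? The phenyl member starts from `c1ccc(-[c:7]2[cH:6][cH:3]o[cH:9]2)cc1`, the methoxy member from `CO[c:7]1[cH:6][cH:3]o[cH:9]1`, and the bromo member from `Br[c:7]1[cH:6][cH:3]o[cH:9]1`. In each case the change lies on C7, a carbon that takes up no new bond of its own. C7 stands one bond from C9, the carbon that takes up C1, and two bonds from C3, the carbon that takes up O2. The atom bonded to C7 is a different element or setting in each member: silicon in the trimethylsilyl group, a ring carbon in the phenyl group, oxygen in the methoxy group, and bromine in the bromo group. The drawings also allow a rough grouping. The trimethylsilyl and methoxy groups both end in methyl groups, three on silicon and one on oxygen. The phenyl group brings a second ring of six carbons, and the bromo group is one atom. Everything else in the drawings stays the same from member to member.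

How high is the climb for each of them? Unless something else is named, an energy here is an electronic energy at ωB97M-V/def2-TZVP on geometries from B3LYP-D3(BJ)/def2-SVP in the gas phase and a barrier is counted from the separated molecules. Set side by side, in rising order of the barrier in electronic energy above the separated molecules at ωB97M-V/def2-TZVP//B3LYP-D3(BJ)/def2-SVP in the gas phase: the methoxy member, 11.3 kcal/mol; the phenyl member, 15.2 kcal/mol; the trimethylsilyl member, 16.3 kcal/mol, and the bromo member, 17.3 kcal/mol, about the same. Across the four, the calculation has a range of 6.0 kcal/mol between the lowest and the highest value of the barrier in electronic energy above the separated molecules at ωB97M-V/def2-TZVP//B3LYP-D3(BJ)/def2-SVP in the gas phase in the series.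

How long are the two new bonds at the saddle point? The optimised structures have C9-C1 at 1.82 Å and C3-O2 at 2.11 Å at the transition state of the methoxy member, C9-C1 at 1.83 Å and C3-O2 at 2.08 Å at the transition state of the phenyl member and C9-C1 at 1.84 Å and C3-O2 at 2.05 Å at the transition state of the trimethylsilyl member. The remaining structure has C9-C1 at 1.86 Å and C3-O2 at 2.05 Å at the transition state of the bromo member.

Distances between different pairs of atoms say little on their own, one pair being two carbons and the other a carbon and an oxygen. Which of the two new bonds has come further, then, measured on its way to the product? Bond orders are Wiberg bond orders in the IAO basis, at B3LYP-D3(BJ)/def2-SVP. C9-C1 has covered 66% of the way to its product bond order at the transition state of the methoxy member, and C3-O2 has covered 33% of the way to its product bond order. Then C9-C1 has covered 65% of the way to its product bond order at the transition state of the phenyl member, while C3-O2 has covered 36% of the way to its product bond order. With silicon on C7, C9-C1 has covered 64% of the way to its product bond order at the transition state of the trimethylsilyl member, and C3-O2 has covered 38% of the way to its product bond order. With bromine on C7, C9-C1 has covered 63% of the way to its product bond order at the transition state of the bromo member, while C3-O2 has covered 37% of the way to its product bond order. As for the place of the saddle point on the path, the transition state is central in all four members.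

Now the reaction energies, taken from the separated molecules to each bridged product. Closing `COC1=C[C@@H]2O[C@H](C(F)F)[C@H]1O2` comes with a reaction energy of -9.5 kcal/mol in electronic energy between the separate, relaxed molecules of the two sides at ωB97M-V/def2-TZVP//B3LYP-D3(BJ)/def2-SVP in the gas phase for the methoxy member. The calculation assigns `FC(F)[C@H]1O[C@H]2C=C(c3ccccc3)[C@@H]1O2` a reaction energy of -6.9 kcal/mol in electronic energy between the separate, relaxed molecules of the two sides at ωB97M-V/def2-TZVP//B3LYP-D3(BJ)/def2-SVP in the gas phase for the phenyl member. For `FC(F)[C@H]1O[C@H]2C=C(Br)[C@@H]1O2` the entry is a reaction energy of -6.0 kcal/mol in electronic energy between the separate, relaxed molecules of the two sides at ωB97M-V/def2-TZVP//B3LYP-D3(BJ)/def2-SVP in the gas phase for the bromo member. The silicon compound, `C[Si](C)(C)C1=C[C@@H]2O[C@H]1[C@H](C(F)F)O2`, comes with a reaction energy of -5.5 kcal/mol in electronic energy between the separate, relaxed molecules of the two sides at ωB97M-V/def2-TZVP//B3LYP-D3(BJ)/def2-SVP in the gas phase for the trimethylsilyl member.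

Does the reaction energy go along with the barrier here?

Among the four members, in every pair that differs in both, the lower barrier in electronic energy above the separated molecules at ωB97M-V/def2-TZVP//B3LYP-D3(BJ)/def2-SVP in the gas phase goes with the lower reaction energy between the separate, relaxed molecules of the two sides; in one further pair the barrier differs though the reaction energy does not.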